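Notes to self.

`COC(=O)O[C@@H]1C[C@@:7]2(C)[N:4]=[CH:1][C@@H:3]1[N:8]=[N:6]2>>COC(=O)O[C@@H]1C[C:7](C)=[N:4][CH:1]=[CH:3]1.[N:8]#[N:6]`

`C[C@@:7]12CC[C@@H:3]([CH:1]=[N:4]1)[N:8]=[N:6]2>>C[C:7]1=[N:4][CH:1]=[CH:3]CC1.[N:8]#[N:6]`

Taken from left to right as drawn, each of the two reactions is a retro-Diels-Alder loss of dinitrogen from the bridged adduct of an azine and an alkene or allene.

Same in both: one bridged bicyclic molecule on the left-hand side; on the right-hand side two molecules, a six-membered ring and dinitrogen. On the left, C3 and C7 are the bridgeheads, spanned by three two-atom bridges: N6-N8, C1-N4, and a bridge of two unlabelled carbons. Two bonds break: C7-N6 and N8-C3. N6 and N8 stand on the right-hand side as dinitrogen, with N6-N8 drawn triple where the left-hand side has it double. C7-N4 rises to a double bond. C3-C1 rises to a double bond. C1-N4 drops to a single bond. The ring on the right-hand side runs C7, N4, C1, C3, then the two unlabelled carbons. The one group changed is on the unlabelled carbon bonded to C3: the methoxycarbonyloxy member has a methoxycarbonyloxy group there, the hydrogen member a hydrogen. That carbon is no reacting atom; it stands next to C3 and one methylene away from C7, on the left-hand side and on the right-hand side alike, where C3 is an end of the new C3-C1 double bond.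

Structures are not part of the comparison: reactants and products are those optimised at B3LYP-D3(BJ)/def2-SVP for both levels; the reaction energies compared are electronic ones, for the gas phase; one definition serves both members: right-hand side less left-hand side, taken between the separate, relaxed molecules of the two sides; two reaction energies within 1.0 kcal/mol of each other are too close to call; otherwise the more negative one is named as the lower.

For the reaction energy at M06-2X/def2-TZVP the calculation returns -38.4 kcal/mol for the methoxycarbonyloxy member and -36.3 kcal/mol for the hydrogen member: the methoxycarbonyloxy member is lower in reaction energy by 2.1 kcal/mol.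

At ωB97M-V/def2-TZVP, -36.5 kcal/mol is computed as the reaction energy of the methoxycarbonyloxy member, -34.3 kcal/mol as that of the hydrogen member: a difference of 2.2 kcal/mol, and the methoxycarbonyloxy member lies lower.

The difference, the hydrogen member's reaction energy less the methoxycarbonyloxy member's, is what a formal exchange would cost or give: the hydrogen member's reaction forwards together with the methoxycarbonyloxy member's backwards.

Between M06-2X/def2-TZVP and ωB97M-V/def2-TZVP the shifts in reaction energy are +1.9 kcal/mol for the methoxycarbonyloxy member, +2.0 kcal/mol for the hydrogen member; the difference reads +2.1 kcal/mol at M06-2X/def2-TZVP and +2.2 kcal/mol at ωB97M-V/def2-TZVP and so changes by 0.1 kcal/mol.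

In this class, where 416 pairs of 385 reactions are counted, a pair's difference changes by a median of 0.2 kcal/mol, against 2.0 kcal/mol for a reaction energy alone, both as sizes; in eight pairs out of ten the change is 0.3 kcal/mol or less; for the 201 pairs that can be ranked at M06-2X/def2-TZVP, the ranking at ωB97M-V/def2-TZVP is the same in 183, reversed in none and too close to call in 18; this pair was itself counted for the class.

For one more pair from the class, take the difference at ωB97M-V/def2-TZVP to be its value at M06-2X/def2-TZVP: within 0.3 kcal/mol of that value eight times out of ten; the ranking is kept in 183 of 201 ranked pairs; single reaction energies are shifted at least twice as much, 2.0 kcal/mol against 0.2 kcal/mol in the median; the 0.3 kcal/mol reflects how the differences scatter, not how accurate either level is.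

Carried over unchanged, this pair's difference would be off by 0.1 kcal/mol, within the 0.3 kcal/mol allowed; and the methoxycarbonyloxy member keeps the lower reaction energy from M06-2X/def2-TZVP to ωB97M-V/def2-TZVP.

How often such an estimate holds was counted on some computed cases of the class; for further cases it may hold less often.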